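Let us begin with what is drawn. The reactant `C=[N:2][C@:6]1(C)C[CH-:4][O+:8]=[N:7]1` is a five-membered ring. C6 carries a methyl group and the exocyclic nitrogen N2, which is itself doubly bonded to a terminal methylene group. In the ring, C6 is bonded to N7 and to a ring methylene; that methylene leads on to C4, C4 to O8, and O8 back to N7. C4 is drawn with a negative formal charge and one hydrogen, O8 with a positive one.

The product `C=[N:2][CH:4]1C[C:6](C)=[N:7][O:8]1` keeps the ring atoms and carries no formal charges. What has moved is the nitrogen substituent. C6-N2 breaks, and C4-N2 forms. C6-N7, drawn single in the reactant, rises to a double bond, so C6 keeps four bonds once N2 has left; N7-O8 drops from a double to a single bond. N2 travels across the ring methylene from one carbon to the other, and at the saddle point the reacting atoms form a ring of four atoms.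

We now have a charged ring on one side and a neutral one on the other. How high is the climb to that four-atom ring? How much energy separates the two ends? And how much does either number move when the same structures are handed to another level?

We fix the bookkeeping before any energy: barriers are counted from the minimum at the reactant end of the path; unless something else is named they are given in electronic energy, in the gas phase, at B3LYP-D3(BJ)/def2-SVP.

For the climb, the calculation gives a barrier in electronic energy above the minimum at the reactant end of the path at B3LYP-D3(BJ)/def2-SVP in the gas phase that comes to 28.0 kcal/mol. Between the two ends it gives a reaction energy in electronic energy between the minima at the two ends of the path at B3LYP-D3(BJ)/def2-SVP in the gas phase that comes to -50.5 kcal/mol.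

We start the tour by taking away the dispersion term, and the calculation then gives a barrier in electronic energy above the minimum at the reactant end of the path at B3LYP/def2-SVP//B3LYP-D3(BJ)/def2-SVP in the gas phase that comes to 27.7 kcal/mol. On that term, at B3LYP-D3(BJ)/def2-SVP, in electronic energy, the D3(BJ) dispersion term moves the barrier, counted from the minimum at the reactant end of the path, by 0.3 kcal/mol, which counts as about the same.

Next we change level, and the calculation gives a barrier in electronic energy above the minimum at the reactant end of the path at M06-2X/def2-TZVP//B3LYP-D3(BJ)/def2-SVP in the gas phase that comes to 27.1 kcal/mol. Here, going from B3LYP-D3(BJ)/def2-SVP to M06-2X/def2-TZVP//B3LYP-D3(BJ)/def2-SVP, in electronic energy in the gas phase, moves the barrier, counted from the minimum at the reactant end of the path, by 0.9 kcal/mol, which counts as about the same. The ends of the path are separated by a reaction energy in electronic energy between the minima at the two ends of the path at M06-2X/def2-TZVP//B3LYP-D3(BJ)/def2-SVP in the gas phase that comes to -54.7 kcal/mol.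

One level remains, where the calculation gives a barrier in electronic energy above the minimum at the reactant end of the path at ωB97M-V/def2-TZVP//B3LYP-D3(BJ)/def2-SVP in the gas phase that comes to 25.9 kcal/mol, with a reaction energy in electronic energy between the minima at the two ends of the path at ωB97M-V/def2-TZVP//B3LYP-D3(BJ)/def2-SVP in the gas phase that comes to -54.9 kcal/mol. As for the shift, going from B3LYP-D3(BJ)/def2-SVP to ωB97M-V/def2-TZVP//B3LYP-D3(BJ)/def2-SVP, in electronic energy in the gas phase, lowers the barrier, counted from the minimum at the reactant end of the path, by 2.2 kcal/mol.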